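The forecaster could see the structures, the bonds that change, the level and the medium; every number of the calculation stayed hidden from it. The step as drawn: `CO[C:9]1=[C:7](OC)[C@@H:4](c2ccco2)[C:2]1=O>>CO[C:9](/[C:7](OC)=[CH:4]\c1ccco1)=[C:2]=O`.

The step drawn here, read from left to right, is an electrocyclic ring opening of a cyclobutenone to a vinylketene.

Reading the left side first: the ring holds four carbons, C2, C4, C7 and C9. C2 carries the carbonyl oxygen, C4 carries a hydrogen and the furyl group, and C7 and C9 each carry a methoxy group and share the ring double bond. Going to the right side, C2-C4 breaks, C9-C7 drops to a single bond, C7-C4 rises to a double bond and C2-C9 gains double-bond character, so C2 ends up as the central carbon of the ketene.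

The forecaster reasoned that the two methoxy groups would feed electron density into the forming ketene and the forming double bond. It reasoned that the furyl group would come into conjugation with the C4-C7 double bond as C4 rehybridized. The forecaster thought that the loss of carbonyl conjugation and the cost of twisting a cyclic four-electron system would stand against the opening. It concluded that the barrier should remain accessible by heating and should sit under that of the unsubstituted cyclobutenone. For the geometry, the forecaster pictured C2-C4 stretched at the transition state with the twist of the ring only partly complete. The forecaster inferred that the transition state should be central, since the product would be a reactive ketene.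

Now the calculation, starting with the shape of the path: the path runs in one stage. Next, how high the climb is. Barriers are counted from the minimum at the reactant end of the path; unless something else is named they are given in free energy (harmonic, 1 atm), in the gas phase, at ωB97M-V/def2-TZVP//B3LYP-D3(BJ)/def2-SVP. The computed profile has a barrier in free energy (harmonic, 1 atm) above the minimum at the reactant end of the path at ωB97M-V/def2-TZVP//B3LYP-D3(BJ)/def2-SVP in the gas phase that comes to 29.7 kcal/mol. The blind forecast of 26.0 kcal/mol for the barrier in free energy (harmonic, 1 atm) above the minimum at the reactant end of the path at ωB97M-V/def2-TZVP//B3LYP-D3(BJ)/def2-SVP in the gas phase was 3.7 kcal/mol too low. For the full step from ring to ketene, the calculation has a reaction energy in free energy (harmonic, 1 atm) between the minima at the two ends of the path at ωB97M-V/def2-TZVP//B3LYP-D3(BJ)/def2-SVP in the gas phase that comes to 16.7 kcal/mol.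

Back to the geometry and the breaking bond. The ring opens from a C2-C4 distance of 1.59 Å at the reactant end of the path, and the optimised saddle point has a C2-C4 distance of 2.27 Å at the transition state. The forecast of 2.10 Å for C2-C4 was 0.17 Å too short.

Charges and bond orders come next. Charges are IAO charges and bond orders are Wiberg bond orders in the IAO basis, at B3LYP-D3(BJ)/def2-SVP. The carbonyl carbon goes from a charge of 0.33 e on C2 at the reactant end of the path to a charge of 0.36 e on C2 at the transition state. The carbon bearing the furyl group goes from a charge of -0.17 e on C4 at the reactant end of the path to a charge of -0.25 e on C4 at the transition state.

At the saddle point the breaking bond stands as C2-C4 with a bond order of 0.30, and C2-C4 has made 68% of its change in bond order. The remaining three bonds appear as C2-C9 with a bond order of 1.33, C7-C4 with a bond order of 1.25 and C9-C7 with a bond order of 1.25. On the position along the path: the blind forecast that the transition state would be central does not hold: this is a late transition state.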